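What does it cost to bring these two molecules into one ring? The step as drawn: `FC(F)[C:2]#[N+:1][S-:4].C/[N:3]=[CH:9]/CC(F)F>>C[N:3]1[S:4][N:1]=[C:2](C(F)F)[C@H:9]1CC(F)F`. As drawn, from left to right, this step is a 1,3-dipolar cycloaddition of a nitrile sulfide to an imine. This way round is computed here as a rival to the other one; whether partners of these two kinds take it in an experiment is not said here. Partner A is `FC(F)[C:2]#[N+:1][S-:4]`, which bears N1, C2 and S4, and partner B is `C/[N:3]=[CH:9]/CC(F)F`, which bears N3 and C9.

Reading the drawing: partner A carries a formal plus on N1 and a formal minus on S4. C2 bears a difluoromethyl group, C9 a hydrogen and a difluoroethyl group, and N3 a methyl group. Two bonds have to form, C2-C9 and S4-N3. The product is a five-membered ring. In the drawing, C9-N3 drops to a single bond and C2-N1 goes from triple to double.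

Do the two new bonds close in a single passage, or does an intermediate lie between? The path runs in one stage. How far apart are the reacting atoms at the saddle point? The optimised structure has lengths of 2.10 Å for C2-C9 and 2.65 Å for S4-N3 at the transition state. The finished ring has a C2-C9 distance of 1.53 Å at the product end of the path and an S4-N3 distance of 1.76 Å.

Next, the electrons. Bond orders are Wiberg bond orders in the IAO basis and charges are IAO charges, at B3LYP-D3(BJ)/def2-SVP. How far have the new bonds come by this measure? The saddle point carries C2-C9 with a bond order of 0.35 at the transition state and S4-N3 with a bond order of 0.27. The two bonds already in the drawing stand at C2-N1 with a bond order of 2.07 and C9-N3 with a bond order of 1.59. C2-C9 has made 37% of its change in bond order, and S4-N3 has made 28% of its change in bond order. The transition state is early.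

Which partner gives up charge? Partner A has given up 0.04 e of charge at the transition state, and partner B has taken up 0.04 e of charge at the transition state.

Now the energies, starting with the bending each partner has to undergo. Unless something else is named, an energy here is an electronic energy at ωB97M-V/def2-TZVP on geometries from B3LYP-D3(BJ)/def2-SVP in the gas phase, and a barrier is counted from the separated molecules. The electronic distortion energy of partner A at B3LYP-D3(BJ)/def2-SVP in the gas phase, 17.7 kcal/mol, is larger than that of partner B, 8.9 kcal/mol. Set against this bending, the calculation has an electronic interaction energy of -22.0 kcal/mol between the two distorted partners at the transition state at B3LYP-D3(BJ)/def2-SVP in the gas phase.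

How high, then, is the saddle point? The computed climb is a barrier in electronic energy above the separated molecules at ωB97M-V/def2-TZVP//B3LYP-D3(BJ)/def2-SVP in the gas phase that comes to 11.4 kcal/mol.

And where does the step end? The ring lies at a reaction energy of -47.6 kcal/mol in electronic energy between the separate, relaxed molecules of the two sides at ωB97M-V/def2-TZVP//B3LYP-D3(BJ)/def2-SVP in the gas phase.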